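`C[C:9]#[N+:7][C-:8](Cl)[CH:3]=[CH2:1]>>C[C:9]1=[N:7][C:8](Cl)=[CH:3][CH2:1]1`

`CO[C-:8]([CH:3]=[CH2:1])[N+:7]#[C:9]C>>CO[C:8]1=[CH:3][CH2:1][C:9](C)=[N:7]1`

Read from left to right, both reactions drawn here are of one class: each is a 1,5-electrocyclisation of a C-vinyl nitrile ylide.

The one change between the two structures is the group on C8: a chlorine atom in the chloro member, and a methoxy group, bonded through its oxygen, in the methoxy member. Each reactant is an open chain running from C1 through C3, C8 and N7 to C9. The methylene carbon C1 is double-bonded to C3, C8 carries a formal negative charge, and N7 carries a formal positive charge and is triple-bonded to C9, which bears a methyl group. In both reactions the new bond C9-C1 forms between the ends of this chain, and no bond breaks. C8-C3 rises to a double bond, C3-C1 drops to a single bond, and N7-C9 drops to a double bond. The varied group stands on C8, an atom at neither end of the new bond: N7 lies between C8 and C9, and C3 between C8 and C1. Each product is a neutral five-membered ring containing one nitrogen atom, with the varied group on C8 and the methyl group on C9.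

The zero of both barriers is the reactant at its lowest located minimum; gaps of 1.0 kcal/mol or less are left uncalled; no structure is optimised anew for either level: the geometries are those of B3LYP-D3(BJ)/def2-SVP; every barrier below is an electronic energy in the gas phase.

The barriers at B3LYP-D3(BJ)/def2-SVP are 13.5 kcal/mol for the chloro member and 10.1 kcal/mol for the methoxy member: the two lie 3.4 kcal/mol apart, and the methoxy member has the lower barrier.

The chloro member comes to a barrier of 12.5 kcal/mol at B3LYP-D3(BJ)/def2-TZVP, the methoxy member to one of 9.6 kcal/mol, a gap of 2.9 kcal/mol with the methoxy member as the lower.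

The chloro member's barrier moves by -1.0 kcal/mol from B3LYP-D3(BJ)/def2-SVP to B3LYP-D3(BJ)/def2-TZVP, the methoxy member's by -0.5 kcal/mol; the gap, the methoxy member's barrier less the chloro member's, goes from -3.4 kcal/mol to -2.9 kcal/mol: a move of 0.5 kcal/mol.

Across 112 counted pairs of 98 reactions in this class, 0.5 kcal/mol is the median size of a barrier's move and 0.2 kcal/mol that of a gap's; eight of ten gaps move by 0.5 kcal/mol or less; where the gap is called at B3LYP-D3(BJ)/def2-SVP, in 57 pairs, the order holds at B3LYP-D3(BJ)/def2-TZVP in 51, turns in none and is too close to call in 6; the count holds this pair too.

As for a further pair of this class, carry the gap over from B3LYP-D3(BJ)/def2-SVP to B3LYP-D3(BJ)/def2-TZVP unchanged and allow 0.5 kcal/mol, which covers eight cases of ten; against a gap's 0.2 kcal/mol, a barrier's own median move is 0.5 kcal/mol: twice as much or more; these numbers leave aside how near either level comes to the truth.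

This pair's gap moves by 0.5 kcal/mol, within the 0.5 kcal/mol that eight of ten keep; the methoxy member has the lower barrier at B3LYP-D3(BJ)/def2-SVP and at B3LYP-D3(BJ)/def2-TZVP alike: the order holds.

How often such an estimate holds was counted on some computed cases of the class; for further cases it may hold less often.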